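`C[Si](C)(C)C[C@H:8]1[CH2:6][CH2:4][C:9]1=O`

C8-C6 and C4-C9 are the two bonds at issue in `C[Si](C)(C)C[C@H:8]1[CH2:6][CH2:4][C:9]1=O>>C[Si](C)(C)C[CH:8]=[C:9]=O.[CH2:6]=[CH2:4]`.

As drawn, from left to right, this step is a [2+2] cycloreversion of a cyclobutanone to a ketene and an alkene.

What is the molecule on the left? It is a four-membered ring of carbon atoms running C9, C8, C6, C4 and back to C9, with the carbonyl oxygen on C9. C6 and C4 are methylene carbons. C8 bears the trimethylsilylmethyl group and is the ring's one stereocentre, drawn with a defined configuration.

What is gone on the right? C8-C6 breaks, and C4-C9 breaks. The ring is cut across, into a piece holding C8 and C9 and a piece holding C6 and C4.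

What is new on the right? No bond joins two atoms that stood apart on the left. C8-C9 rises to a double bond, and C6-C4 rises to a double bond.

What are the two molecules on the right? The piece with C8 and C9 is a ketene: C9 is doubly bonded to both C8 and the oxygen, and the trimethylsilylmethyl group stands on C8 beside one hydrogen. C8 is a stereocentre no longer. The piece with C6 and C4 is ethylene, with two hydrogens on each carbon.

Throughout this class one molecule becomes two; the two reaction energies told here are taken between the separate, relaxed molecules of the two sides, as the product side's energy less the reactant side's; energies, geometries and harmonic frequencies alike come from B3LYP-D3(BJ)/def2-SVP, gas phase. In electronic energy the reaction energy is 32.3 kcal/mol, with zero-point energy 27.5 kcal/mol: this step's correction comes to -4.8 kcal/mol. Zero-point energy is what vibrations hold even at absolute zero; two molecules made from one have fewer vibrations together than the one had. Over 8,144 computed steps of every class in which one molecule becomes two (up to 24 non-hydrogen atoms), the corrections have their median at -3.8 kcal/mol; -5.0 kcal/mol to -2.4 kcal/mol holds four in five; without a class to go by, the estimate is the electronic reaction energy less 3.8 kcal/mol, give or take 1.4 kcal/mol. Set apart as this class, 53 counted steps show a median correction of -4.6 kcal/mol, with -5.0 kcal/mol to -4.4 kcal/mol for four in five; this step's own correction lies inside that range. The reaction energy with zero-point energy of a further step of this class is estimated by its electronic reaction energy less 4.6 kcal/mol, the margin being 0.4 kcal/mol (how far that range reaches from its median); it is the correction's spread that the margin measures: how accurate the reaction energy is at this level is another matter. On this step the coarser rule gives 28.5 kcal/mol against 27.5 kcal/mol computed: 1.0 kcal/mol apart, inside the coarser rule's margin of 1.4 kcal/mol. The class's rule, worked likewise: 32.3 kcal/mol less 4.6 kcal/mol gives 27.7 kcal/mol, 0.2 kcal/mol from the computed 27.5 kcal/mol, inside the class's margin of 0.4 kcal/mol; here the class's rule comes nearer.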